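Both pairs use the same alkyne, `[CH:8]#[C:5]OCC`, with an ethoxy group on C5 and a hydrogen on C8. The partner is either `C=C/[CH:2]=[N+:6](\[CH2-:4])C`, the vinyl member, or `[CH2-:4]/[N+:6](C)=[CH:2]\[C:1](C)=O`, the acetyl member. In both, N6 carries a methyl group and C4 is a bare methylene end. C2 carries the one group that varies. In the acetyl member, the carbonyl carbon C1 is bonded directly to C2.

The vinyl case as drawn is `C=C/[CH:2]=[N+:6](/C)[CH2-:4].CCO[C:5]#[CH:8]>>C=C[C@H:2]1[N:6](C)[CH2:4][C:5](OCC)=[CH:8]1`, and the acetyl case is `C/[N+:6]([CH2-:4])=[CH:2]/[C:1](C)=O.CCO[C:5]#[CH:8]>>CCO[C:5]1=[CH:8][C@H:2]([C:1](C)=O)[N:6](C)[CH2:4]1`. In each, C2-C8 forms and C4-C5 forms. The product ring has five atoms, and C5 and C8 are joined in it by a double bond, while C2-N6 has dropped from a double to a single bond. So the change sits directly on an atom that takes one of the new bonds.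

The forecaster reasoned that the ethoxy oxygen would push electron density onto C8. It reasoned that C5 would be left as the electron-poor end. The forecaster concluded that the real question was how well C2 would accept density from C8. An acetyl group should pull density out of C2 and lower the empty orbital of the dipole. The forecaster argued that this would suit an electron-rich alkyne. A vinyl group was thought to leave C2 largely unpolarized. The dipole would then stay a nucleophilic partner facing a nucleophilic alkyne. The forecaster also argued that the delocalization from the vinyl group would be lost as C2 pyramidalized. The forecaster concluded that the acetyl member would have the lower barrier, and it guessed the size of the gap as well.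

Energies are given in electronic energy at ωB97M-V/def2-TZVP//B3LYP-D3(BJ)/def2-SVP in the gas phase and a barrier is counted from the separated molecules, unless something else is named. The blind forecast that the acetyl member would have the lower barrier does not hold: the barrier in electronic energy above the separated molecules at ωB97M-V/def2-TZVP//B3LYP-D3(BJ)/def2-SVP in the gas phase for the vinyl member, 1.1 kcal/mol, is lower than that for the acetyl member, 5.8 kcal/mol. As to size, the blind forecast of 3.0 kcal/mol for the gap by which the acetyl member would lie below the other, both barriers taken in electronic energy above the separated molecules at ωB97M-V/def2-TZVP//B3LYP-D3(BJ)/def2-SVP in the gas phase, came out 7.7 kcal/mol too large. Put directly, the barrier in electronic energy above the separated molecules at ωB97M-V/def2-TZVP//B3LYP-D3(BJ)/def2-SVP in the gas phase of the acetyl member lies 4.7 kcal/mol above that of the vinyl member.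

Now the transition states. The varied group stands on C2. The bond to ask about next is C2-C8, then C4-C5. By bond order is meant the Wiberg bond order in the IAO basis, at B3LYP-D3(BJ)/def2-SVP. For these two bonds, the two members are about the same in the mean share of their change in bond order that the two forming bonds have made, the share of its change in bond order that C2-C8 has made, the share of its change in bond order that C4-C5 has made and the synchronicity, all at the transition state. The transition state is early in both members. The vinyl transition state has its reacting atoms in a ring of five. The acetyl one is s-cis: the carbonyl oxygen lies on the same side of its bond to C2 as the double bond C2-N6.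

The step ends at the ring products, and there the reaction energy in electronic energy between the separate, relaxed molecules of the two sides at ωB97M-V/def2-TZVP//B3LYP-D3(BJ)/def2-SVP in the gas phase for the acetyl member, -82.2 kcal/mol, is higher than that for the vinyl member, -92.9 kcal/mol.

Last, the two barriers at the geometry's own level: the barrier in electronic energy above the separated molecules at B3LYP-D3(BJ)/def2-SVP in the gas phase for the acetyl member, 2.9 kcal/mol, is higher than that for the vinyl member, -0.9 kcal/mol.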